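What exactly do we mean by "the barrier" of this step, and how high is it?

Start with the drawing, `CS/[CH:3]=[CH:8]/[CH:7]=[CH2:6].c1cc(C[CH:9]=[O:1])co1>>CS[C@@H:3]1[CH:8]=[CH:7][CH2:6][C@@H:9](Cc2ccoc2)[O:1]1`. A methylthio group sits on C3 at one end of the diene, and C6 at the other end is a bare methylene. C9 is the aldehyde carbon with O1 as its oxygen, and a methylene group links C9 to the furan ring. Two bonds form, C6-C9 and C3-O1. C9-O1 drops to a single bond, C6-C7 and C8-C3 drop to single bonds, and C7-C8 rises to a double bond. The product holds a six-membered ring containing one oxygen.

As drawn, from left to right, this step is a hetero-Diels-Alder reaction of a diene with a heterodienophile.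

The forecaster reasoned that a plain aldehyde would be a modest partner for this diene. It thought one sulfur group with no catalyst would give limited help. It mistook that group's main effect on the diene, a push by pi donation, for a pull, and expected that pull to ease the climb somewhat. On the energy released, the forecaster reasoned that two pi bonds would be traded for two sigma bonds. It thought the strong carbon-oxygen double bond would hold back the release. It expected the new ring to leave the product below the separated reactants all the same. It also expected the sulfur group beside the ring oxygen to add some stabilisation.

Now let us fix our terms: unless something else is named, barriers are counted from the separated molecules and given in electronic energy, in the gas phase, at ωB97M-V/def2-TZVP//B3LYP-D3(BJ)/def2-SVP. On that footing the calculation gives a barrier of 19.7 kcal/mol at ωB97M-V/def2-TZVP//B3LYP-D3(BJ)/def2-SVP in the gas phase, in electronic energy, above the separated molecules. As for the height of the saddle point, the blind forecast of 23.0 kcal/mol for the barrier in electronic energy above the separated molecules at ωB97M-V/def2-TZVP//B3LYP-D3(BJ)/def2-SVP in the gas phase was 3.3 kcal/mol too high.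

Next, ask where the count begins. The same saddle point then carries a barrier of 25.5 kcal/mol at ωB97M-V/def2-TZVP//B3LYP-D3(BJ)/def2-SVP in the gas phase, in electronic energy, above the complex of the two partners.

Now keep the structures and change the method. One set of structures, the saddle point and the minima on both sides as optimised at B3LYP-D3(BJ)/def2-SVP, gives a barrier in electronic energy above the separated molecules in the gas phase of 14.6 kcal/mol at B3LYP-D3(BJ)/def2-SVP, 20.4 kcal/mol at M06-2X/def2-TZVP, 12.6 kcal/mol at PBE0-D3(BJ)/def2-SVP, 20.9 kcal/mol at ωB97X-D/def2-TZVP and 19.7 kcal/mol at ωB97M-V/def2-TZVP. Take the methods one at a time: set against B3LYP-D3(BJ)/def2-SVP, M06-2X/def2-TZVP//B3LYP-D3(BJ)/def2-SVP raises the barrier, counted from the separated molecules, by 5.8 kcal/mol; both barriers are in electronic energy in the gas phase. Next in line, set against B3LYP-D3(BJ)/def2-SVP, ωB97X-D/def2-TZVP//B3LYP-D3(BJ)/def2-SVP raises the barrier, counted from the separated molecules, by 6.3 kcal/mol; both barriers are in electronic energy in the gas phase. For the remaining one, set against B3LYP-D3(BJ)/def2-SVP, PBE0-D3(BJ)/def2-SVP//B3LYP-D3(BJ)/def2-SVP lowers the barrier, counted from the separated molecules, by 2.0 kcal/mol; both barriers are in electronic energy in the gas phase.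

Last, see where the step leads. The step has a reaction energy of -31.5 kcal/mol at ωB97M-V/def2-TZVP//B3LYP-D3(BJ)/def2-SVP in the gas phase, in electronic energy, between the separate, relaxed molecules of the two sides. The blind forecast of -20.0 kcal/mol for the reaction energy in electronic energy between the separate, relaxed molecules of the two sides at ωB97M-V/def2-TZVP//B3LYP-D3(BJ)/def2-SVP in the gas phase was 11.5 kcal/mol too high. The path has a reaction energy of -21.6 kcal/mol at ωB97M-V/def2-TZVP//B3LYP-D3(BJ)/def2-SVP in the gas phase, in electronic energy, between the minima at the two ends of the path. It also has a reaction energy of -18.0 kcal/mol at B3LYP-D3(BJ)/def2-SVP in the gas phase, in electronic energy, between the minima at the two ends of the path. The transition state computed for this step is the exo one; the endo one lies lower in energy.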